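I start with what sits on the reacting atoms. The ylide is `[CH2-:7]/[N+:8](C)=[CH:1]\C#N`. N8 bears the positive charge and a methyl group. C7 is a bare methylene end with the negative charge. C1 bears a cyano group. The alkyne is `C[C:9]#[C:5]CO`. C9 bears a methyl group. C5 bears a hydroxymethyl group. C1-C5 forms. C7-C9 forms. C5-C9 drops to a double bond, and C1-N8 drops to a single bond. The product `CC1=C(CO)[C@H](C#N)N(C)C1` is a five-membered ring.

What would one say about the height of the climb from the drawings alone? The forecaster reasoned that the cyano group spreads out the negative charge and makes the ylide somewhat tamer. It thought that the same group lets an alkyne with alkyl and hydroxymethyl substituents engage the ylide well. The forecaster judged such ylides to be high in energy and reactive, so a low climb was expected. It reasoned that the alkyne lacks a strong activating group and that substituents on both carbons should add some cost. For the reaction energy, the forecaster argued that weak bonding in the ylide and one pi bond of the alkyne would be traded for two carbon-carbon sigma bonds. It expected the new ring to cost next to nothing, and a large release of energy was expected.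

Now I need a convention: barriers are counted from the separated molecules; unless something else is named they are given in electronic energy, in the gas phase, at ωB97M-V/def2-TZVP//B3LYP-D3(BJ)/def2-SVP. In that convention the saddle point stands at a barrier in electronic energy above the separated molecules at ωB97M-V/def2-TZVP//B3LYP-D3(BJ)/def2-SVP in the gas phase that comes to 3.6 kcal/mol. The blind forecast of 15.0 kcal/mol for the barrier in electronic energy above the separated molecules at ωB97M-V/def2-TZVP//B3LYP-D3(BJ)/def2-SVP in the gas phase was 11.4 kcal/mol too high. On the energy of the whole step, the blind forecast of -62.0 kcal/mol for the reaction energy in electronic energy between the separate, relaxed molecules of the two sides at ωB97M-V/def2-TZVP//B3LYP-D3(BJ)/def2-SVP in the gas phase was 15.1 kcal/mol too high.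

Next I walk through the kinds of energy. With the vibrations in their ground state I get a barrier in electronic energy with zero-point energy above the separated molecules at ωB97M-V/def2-TZVP//B3LYP-D3(BJ)/def2-SVP in the gas phase that comes to 5.2 kcal/mol. Thermal terms lead to a barrier in enthalpy above the separated molecules at ωB97M-V/def2-TZVP//B3LYP-D3(BJ)/def2-SVP in the gas phase that comes to 4.4 kcal/mol. The free energy of activation is the free energy of the saddle point minus that of the starting molecules, with the entropy term included at a chosen temperature and standard state. In its plain harmonic form I find a barrier in free energy (harmonic, 1 atm) above the separated molecules at ωB97M-V/def2-TZVP//B3LYP-D3(BJ)/def2-SVP in the gas phase that comes to 19.5 kcal/mol. As a shift, going from electronic energy to free energy (harmonic, 1 atm) at B3LYP-D3(BJ)/def2-SVP in the gas phase raises the barrier, counted from the separated molecules, by 15.8 kcal/mol. Treating the soft vibrations differently yields a barrier in free energy (low modes after Grimme, 1 atm) above the separated molecules at ωB97M-V/def2-TZVP//B3LYP-D3(BJ)/def2-SVP in the gas phase that comes to 19.0 kcal/mol. Changing the standard state as well, I arrive at a barrier in free energy (low modes after Grimme, 1 M) above the separated molecules at ωB97M-V/def2-TZVP//B3LYP-D3(BJ)/def2-SVP in the gas phase that comes to 17.1 kcal/mol.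

Then the level. Keeping the structures of the saddle point and of the minima on both sides as B3LYP-D3(BJ)/def2-SVP gave them, the barrier in electronic energy above the separated molecules in the gas phase is 1.2 kcal/mol at B3LYP-D3(BJ)/def2-SVP, 8.3 kcal/mol at B3LYP/6-31G(d), 2.6 kcal/mol at M06-2X/6-311+G(d,p), 0.2 kcal/mol at PBE0-D3(BJ)/def2-SVP and 3.6 kcal/mol at ωB97M-V/def2-TZVP. Against the geometry's own level, in electronic energy in the gas phase, the change from B3LYP-D3(BJ)/def2-SVP to B3LYP/6-31G(d)//B3LYP-D3(BJ)/def2-SVP raises the barrier, counted from the separated molecules, by 7.2 kcal/mol. Likewise, in electronic energy in the gas phase, the change from B3LYP-D3(BJ)/def2-SVP to M06-2X/6-311+G(d,p)//B3LYP-D3(BJ)/def2-SVP raises the barrier, counted from the separated molecules, by 1.4 kcal/mol.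

The medium comes at the end. For toluene, going from the gas phase to the SMD (solvation model based on density) continuum model of toluene at B3LYP-D3(BJ)/def2-SVP, in electronic energy, raises the barrier, counted from the separated molecules, by 2.4 kcal/mol. For acetonitrile, going from the gas phase to the SMD (solvation model based on density) continuum model of acetonitrile at B3LYP-D3(BJ)/def2-SVP, in electronic energy, raises the barrier, counted from the separated molecules, by 3.3 kcal/mol.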